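As drawn, `COC/[C:4](=[N:1]\C)[O:2][c:6]1ccccc1>>COC[C:4]([N:1](C)[c:6]1ccccc1)=[O:2]` puts a methyl group on N1 and a methoxymethyl group on C4. On the left side, N1 is double-bonded to C4, and O2 links C4 to C6, a carbon of a phenyl ring that carries no other group. On the right side, C6 stands on N1 and O2 is a carbonyl oxygen on C4. The step drawn here, read from left to right, is a Chapman rearrangement. C6-N1 forms and C6-O2 breaks; O2-C4 rises to a double bond and C4-N1 drops to a single bond.

What has to be known? Two things: how high the climb is, and how far the step falls. From these structures one would expect N1 to attack C6 through a tight cyclic arrangement of N1, C4, O2 and C6. The forecaster pictured C6 bearing considerable negative charge in that arrangement. It reasoned that the phenyl ring would resist the attack because nothing on it could stabilise that charge. For the two ends, the forecaster reasoned that the carbonyl would be the stronger pi bond. It expected delocalisation of the nitrogen lone pair to favour the amide over the imidate. It thought the aryl group would be just as content on nitrogen as on oxygen. The forecaster concluded that the step should be clearly downhill.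

Counted from where, and in what kind of energy? Unless something else is named, an energy here is an electronic energy at ωB97M-V/def2-TZVP on geometries from B3LYP-D3(BJ)/def2-SVP in the gas phase, and a barrier is counted from the reactant at its lowest located minimum. The calculation places the saddle point at a barrier of 40.0 kcal/mol in electronic energy above the reactant at its lowest located minimum at ωB97M-V/def2-TZVP//B3LYP-D3(BJ)/def2-SVP in the gas phase. The blind forecast of 40.0 kcal/mol for the barrier in electronic energy above the reactant at its lowest located minimum at ωB97M-V/def2-TZVP//B3LYP-D3(BJ)/def2-SVP in the gas phase came out exactly right, which counts as a hit.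

How much of that figure hangs on the level of theory? The barrier in electronic energy above the reactant at its lowest located minimum in the gas phase, always with the saddle point and the minima on both sides as optimised at B3LYP-D3(BJ)/def2-SVP, comes to 40.7 kcal/mol at B3LYP-D3(BJ)/def2-SVP, 42.9 kcal/mol at M06-2X/6-311+G(d,p), 44.4 kcal/mol at M06-2X/6-31G(d), 40.3 kcal/mol at ωB97X-D/def2-TZVP and 40.0 kcal/mol at ωB97M-V/def2-TZVP. Each entry can also be read against the level of the geometries. In one case, going from B3LYP-D3(BJ)/def2-SVP to M06-2X/6-31G(d)//B3LYP-D3(BJ)/def2-SVP, in electronic energy in the gas phase, raises the barrier, counted from the reactant at its lowest located minimum, by 3.7 kcal/mol. Likewise, going from B3LYP-D3(BJ)/def2-SVP to M06-2X/6-311+G(d,p)//B3LYP-D3(BJ)/def2-SVP, in electronic energy in the gas phase, raises the barrier, counted from the reactant at its lowest located minimum, by 2.2 kcal/mol. In a third case, going from B3LYP-D3(BJ)/def2-SVP to ωB97X-D/def2-TZVP//B3LYP-D3(BJ)/def2-SVP, in electronic energy in the gas phase, moves the barrier, counted from the reactant at its lowest located minimum, by 0.4 kcal/mol, which counts as about the same.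

And what of the medium? Going from the gas phase to a conductor-like polarizable continuum model of acetonitrile at B3LYP-D3(BJ)/def2-SVP, in electronic energy, lowers the barrier, counted from the reactant at its lowest located minimum, by 2.9 kcal/mol. With the second model of that solvent, going from the gas phase to the SMD (solvation model based on density) continuum model of acetonitrile at B3LYP-D3(BJ)/def2-SVP, in electronic energy, lowers the barrier, counted from the reactant at its lowest located minimum, by 3.5 kcal/mol. Turning to the second solvent, going from the gas phase to a conductor-like polarizable continuum model of toluene at B3LYP-D3(BJ)/def2-SVP, in electronic energy, lowers the barrier, counted from the reactant at its lowest located minimum, by 1.6 kcal/mol. Likewise, going from the gas phase to the SMD (solvation model based on density) continuum model of toluene at B3LYP-D3(BJ)/def2-SVP, in electronic energy, lowers the barrier, counted from the reactant at its lowest located minimum, by 1.9 kcal/mol.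

Where does the step lead? The path shows a reaction energy of -18.2 kcal/mol in electronic energy between the minima at the two ends of the path at ωB97M-V/def2-TZVP//B3LYP-D3(BJ)/def2-SVP in the gas phase. The step also shows a reaction energy of -19.9 kcal/mol in electronic energy between the minima at the two ends of the path at B3LYP-D3(BJ)/def2-SVP in the gas phase. The calculation also has a reaction energy of -21.1 kcal/mol in electronic energy between the separate, relaxed molecules of the two sides at ωB97M-V/def2-TZVP//B3LYP-D3(BJ)/def2-SVP in the gas phase. The blind forecast of -19.0 kcal/mol for the reaction energy in electronic energy between the separate, relaxed molecules of the two sides at ωB97M-V/def2-TZVP//B3LYP-D3(BJ)/def2-SVP in the gas phase came out 2.1 kcal/mol too high.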